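`C[N+:8]([B-:6](F)(F)[CH2:1][C:9](c1ccc(C#N)cc1)=[CH2:5])=[CH2:3]`

The ring of atoms in which the bonds change has six members at the saddle point, running B6, C1, C9, C5, C3, N8, and its shape is a boat. The reaction as drawn is `C[N+:8]([B-:6](F)(F)[CH2:1][C:9](c1ccc(C#N)cc1)=[CH2:5])=[CH2:3]>>C[N:8]([B:6](F)F)[CH2:3][CH2:5][C:9](c1ccc(C#N)cc1)=[CH2:1]`. As drawn, from left to right, this step is a transfer of the allyl group from boron to the imine carbon within the adduct of an allylborane with an imine, over a ring of six, giving an aminoborane.

In the reactant, B6 carries a formal negative charge and four substituents: two fluorine atoms, the methylene carbon C1 and the nitrogen N8. N8 carries the formal positive charge, and it holds a methyl group beside B6. The imine carbon is C3, a methylene carbon joined to N8 by a double bond. The allyl group consists of C1, C9 and C5. Its middle carbon, C9, bears a phenyl ring with a cyano group para to the point of attachment, and C5 is a terminal methylene carbon double-bonded to C9.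

The new bond C5-C3 joins the alkene end of the allyl group to the imine carbon, and C1-B6 breaks, which detaches the allyl group from boron. C9-C1 rises to a double bond, C5-C9 drops to a single bond, and N8-C3 drops to a single bond. New in the product is a chain of two methylene carbons, C3 and C5, between N8 and C9, and C1 is now a terminal methylene carbon on C9. B6 is three-coordinate, and neither B6 nor N8 bears a formal charge.

B3LYP-D3(BJ)/def2-SVP for energies, geometries and harmonic frequencies alike, an ideal gas at 298.15 K and 1 atm; in this class one molecule passes through the saddle point, and barriers count from the reactant at its lowest located minimum. Three terms lead from the electronic barrier to the free energy of activation: zero-point energy, thermal enthalpy, and minus the temperature times the entropy, each as a change. On this step a correction of +1.2 kcal/mol links the electronic barrier, 13.0 kcal/mol, to the barrier in free energy, 14.2 kcal/mol. A lone molecule gives up neither its translation nor much of its rotation on the way up, so the entropy term stays small: +1.9 kcal/mol. +1.6 kcal/mol is the median correction over 192 of the class's steps, and +1.0 kcal/mol to +2.4 kcal/mol holds four in five of them; the step told here lies inside that range. Expect a further step's barrier in free energy to be its electronic barrier plus 1.6 kcal/mol, with a margin of 0.8 kcal/mol, as in at least four of five counted steps of the class. Here: 13.0 kcal/mol plus 1.6 kcal/mol makes 14.6 kcal/mol, against 14.2 kcal/mol computed: 0.4 kcal/mol apart, inside the margin.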